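A: Seeing `FC(F)(F)c1ccc([C:3]2=[CH:2][CH:1]=[CH:9]C[CH2:8]2)cc1` beside `FC(F)(F)c1ccc([C:3]2=[CH:8]C[CH2:9][CH:1]=[CH:2]2)cc1`, the forecaster thought at once of a hydrogen walking across the diene of the ring. H8 leaves C8 and arrives at C9.

B: Read me the bonds off the drawing.

A: H8-C8 breaks and H8-C9 forms. C8-C3 rises to a double bond and C3-C2 drops to a single bond. C2-C1 rises to a double bond and C1-C9 drops to a single bond. The aryl group with the trifluoromethyl group stays on C3 throughout.

B: How did the forecaster get from there to a barrier?

A: The forecaster reasoned that a six-membered ring is somewhat too large for the ends of the diene to reach the moving hydrogen comfortably. It expected that the ring would have to pucker and that the bond to hydrogen would have to stretch considerably. The barrier should therefore be high, in the forecaster's view. The forecaster thought the trifluoromethyl group too remote to matter for it.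

B: And the look of the transition state?

A: The forecaster argued that the aryl group would keep its conjugation with the diene on both sides. It concluded that the two ends should lie close in energy. A transition state between such ends was expected to be central, with the hydrogen partly bonded to both carbons. The two distances to H8 should then be stretched alike, the forecaster thought.

B: Good. Now the geometry. Where does H8 sit at the start?

A: The optimised structure has an H8-C8 distance of 1.11 Å at the reactant end of the path. At the saddle point the calculation finds an H8-C8 distance of 1.53 Å at the transition state. On that bond, the forecast of 1.42 Å for H8-C8 came out 0.11 Å too short, which counts as a hit.

B: What about the other contact of the hydrogen?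

A: There the same structure shows an H8-C9 distance of 1.51 Å. The forecast of 1.44 Å for H8-C9 came out 0.07 Å too short, which counts as a hit.

B: Lengths are one measure. How far have the bonds come in bond order?

A: A word on definitions: by bond order is meant the Wiberg bond order in the IAO basis, by charge the IAO charge, at B3LYP-D3(BJ)/def2-SVP. By that count H8-C8 has made 54% of its change in bond order at the transition state, and H8-C9 has made 47% of its change in bond order. The ring carbons carry a C8-C3 bond order of 1.35 and a C3-C2 bond order of 1.39.

B: What does that say on the position along the path?

A: For the pair of bonds to hydrogen, the two forming and breaking bonds have made 50% of their change in bond order on average. As to where the saddle point lies, the blind forecast that the transition state would be central holds: the transition state is central.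

B: That leaves the height. Under which convention?

A: For the energies, the level is ωB97M-V/def2-TZVP//B3LYP-D3(BJ)/def2-SVP in the gas phase and the energies are given in electronic energy, unless something else is named; a barrier is counted from the minimum at the reactant end of the path. The two ends are separated by a reaction energy in electronic energy between the minima at the two ends of the path at ωB97M-V/def2-TZVP//B3LYP-D3(BJ)/def2-SVP in the gas phase that comes to 1.0 kcal/mol.

B: How high is the climb?

A: The computed path has a 45.2 kcal/mol barrier in electronic energy above the minimum at the reactant end of the path at ωB97M-V/def2-TZVP//B3LYP-D3(BJ)/def2-SVP in the gas phase. Against this value, the blind forecast of 37.0 kcal/mol for the barrier in electronic energy above the minimum at the reactant end of the path at ωB97M-V/def2-TZVP//B3LYP-D3(BJ)/def2-SVP in the gas phase came out 8.2 kcal/mol too low.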